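Let us start with the groups on the reacting atoms in `C[C:9]#[N+:3][CH2-:6].C[C:7]#[C:4]C1OCCO1>>C[C:9]1=[N:3][CH2:6][C:7](C)=[C:4]1C1OCCO1`. C9 carries a methyl group and sits triply bonded to the positively charged N3. N3 also holds C6, a methylene end with a formal negative charge. On the other molecule C7 carries a methyl group, and C4 carries the dioxolane ring, attached through the ring carbon between the two oxygens. C4 and C7 share a triple bond on the left and a double bond on the right, and so do C9 and N3. Two bonds form, C9-C4 and C6-C7. The product on the right holds a new ring of five atoms with one nitrogen in it.

The step drawn here, read from left to right, is a 1,3-dipolar cycloaddition of a nitrile ylide to an alkyne.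

Before we look at any energy, let us follow a forecaster who saw only these structures. The forecaster reasoned that a nitrile ylide was among the most reactive dipoles. The forecaster noted that the alkyne carried only a methyl group and an acetal, and it reasoned that no strong push-pull match would help. The forecaster concluded that the dipole was reactive enough to make up for that. The forecaster expected a downhill reaction because the high-energy dipole would be neutralised.

Now we come to the height of the climb, and we agree on one convention for it: energies are given in electronic energy at ωB97M-V/def2-TZVP//B3LYP-D3(BJ)/def2-SVP in the gas phase, unless something else is named, and a barrier is counted from the complex of the two partners. The calculation finds a 10.9 kcal/mol barrier in electronic energy above the complex of the two partners at ωB97M-V/def2-TZVP//B3LYP-D3(BJ)/def2-SVP in the gas phase. The blind forecast of 10.0 kcal/mol for the barrier in electronic energy above the complex of the two partners at ωB97M-V/def2-TZVP//B3LYP-D3(BJ)/def2-SVP in the gas phase lies 0.9 kcal/mol under the calculated value and counts as a hit.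

The same saddle point can be quoted in several ways, so let us go through them on the board, kind by kind. Zero-point energy is the vibrational energy that a molecule keeps even at absolute zero. With that term included, we write an 11.1 kcal/mol barrier in electronic energy with zero-point energy above the complex of the two partners at ωB97M-V/def2-TZVP//B3LYP-D3(BJ)/def2-SVP in the gas phase. Moving on to enthalpy, we have a 10.1 kcal/mol barrier in enthalpy above the complex of the two partners at ωB97M-V/def2-TZVP//B3LYP-D3(BJ)/def2-SVP in the gas phase. For free energy in its harmonic form, we write a 13.9 kcal/mol barrier in free energy (harmonic, 1 atm) above the complex of the two partners at ωB97M-V/def2-TZVP//B3LYP-D3(BJ)/def2-SVP in the gas phase. Treating the low modes after Grimme leaves us with a 12.6 kcal/mol barrier in free energy (low modes after Grimme, 1 atm) above the complex of the two partners at ωB97M-V/def2-TZVP//B3LYP-D3(BJ)/def2-SVP in the gas phase. Turning to the standard state, the harmonic treatment gives a 13.9 kcal/mol barrier in free energy (harmonic, 1 M) above the complex of the two partners at ωB97M-V/def2-TZVP//B3LYP-D3(BJ)/def2-SVP in the gas phase. The low modes after Grimme give a 12.6 kcal/mol barrier in free energy (low modes after Grimme, 1 M) above the complex of the two partners at ωB97M-V/def2-TZVP//B3LYP-D3(BJ)/def2-SVP in the gas phase.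

On the geometries optimised at B3LYP-D3(BJ)/def2-SVP, the saddle point's and those of the minima on both sides, the barrier in electronic energy above the complex of the two partners in the gas phase comes to 10.0 kcal/mol at B3LYP-D3(BJ)/def2-SVP, 10.4 kcal/mol at B3LYP-D3(BJ)/def2-TZVP, 9.4 kcal/mol at M06-2X/6-31G(d) and 10.9 kcal/mol at ωB97M-V/def2-TZVP. Let us take the two shifts one at a time, starting with the larger basis. In electronic energy in the gas phase, the change from B3LYP-D3(BJ)/def2-SVP to B3LYP-D3(BJ)/def2-TZVP//B3LYP-D3(BJ)/def2-SVP moves the barrier, counted from the complex of the two partners, by 0.4 kcal/mol, which counts as about the same. Staying with the same reference, in electronic energy in the gas phase, the change from B3LYP-D3(BJ)/def2-SVP to M06-2X/6-31G(d)//B3LYP-D3(BJ)/def2-SVP moves the barrier, counted from the complex of the two partners, by 0.6 kcal/mol, which counts as about the same.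

Where does the step lead? We write down a reaction energy of -88.5 kcal/mol in electronic energy between the minima at the two ends of the path at B3LYP-D3(BJ)/def2-SVP in the gas phase. The path ends with a reaction energy of -93.7 kcal/mol in electronic energy between the minima at the two ends of the path at ωB97M-V/def2-TZVP//B3LYP-D3(BJ)/def2-SVP in the gas phase. The blind forecast of -65.0 kcal/mol for the reaction energy in electronic energy between the minima at the two ends of the path at ωB97M-V/def2-TZVP//B3LYP-D3(BJ)/def2-SVP in the gas phase lies 28.7 kcal/mol over the calculated value.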